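Can you walk me through this step, `O=[N+]([O-])c1cc[nH:3][c:2](=[O:7])c1.[OH2:6]>>O=[N+]([O-])c1cc[n:3][c:2]([OH:7])c1.[OH2:6]`, bond by bond?

Gladly, and we begin with the bonds. H3-N3 and O6-H6 have to break, and H3-O6 and O7-H6 have to form. C2-O7 drops to a single bond. As drawn, from left to right, this step is a tautomerisation by a 1,3-proton shift over one relay molecule. Partner A is `[O:7]=[c:2]1cc([N+](=O)[O-])cc[nH:3]1`, which bears H3, C2, N3 and O7, and partner B is `[OH2:6]`, which bears H6 and O6.

Now look at what surrounds those atoms. Partner A is a six-membered ring. N3 and C2 are neighbours in that ring, H3 sits on N3, and O7 sits on C2. The nitro group stands on the ring carbon opposite N3, and it takes no part in the drawn bond changes. Partner B brings O6, with H6 on it. So two hydrogens have to change owner: O6 receives H3, and O7 receives H6. That leaves three open questions. Do these transfers happen in a single passage, or does an intermediate stand between them? How far has each bond travelled at the transition state? And how high is the climb?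

Take the path itself. The path has a single stage. We start from H3-N3 measuring 1.03 Å at the reactant end of the path and O6-H6 measuring 0.98 Å. The optimised structure of the transition state has H3-O6 at 1.15 Å and O7-H6 at 1.33 Å and H3-N3 at 1.39 Å and O6-H6 at 1.14 Å at the transition state.

How far has each bond come in its change? By bond order is meant the Wiberg bond order in the IAO basis, by charge the IAO charge, at B3LYP-D3(BJ)/ma-def2-SVP (with p functions on hydrogen). H3-N3 stands at 60% of its change in bond order at the transition state, and H3-O6 stands at 60% of its change in bond order. O6-H6 stands at 40% of its change in bond order, and O7-H6 stands at 41% of its change in bond order. Along the path O7-H6 and O6-H6 change together. On average the four forming and breaking bonds stand at 50% of their change in bond order at the transition state, and the transition state is central. What has become of the carbon-oxygen link? The structure carries a bond order of 1.32 for C2-O7 at the transition state.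

And what about the charge on the two oxygens, the atoms that trade a hydrogen? O6 goes from a charge of -0.75 e on O6 at the reactant end of the path to a charge of -0.63 e on O6 at the transition state. O7 has a charge of -0.57 e on O7 at the reactant end of the path and a charge of -0.57 e on O7 at the transition state.

That brings us to the energy. Before any height, note that the level here is ωB97M-V/def2-TZVP//B3LYP-D3(BJ)/ma-def2-SVP (with p functions on hydrogen) in a conductor-like polarizable continuum model of water and the kind of energy electronic energy, save where another is named; a barrier is measured from the separated molecules; the geometries were optimised in that medium too. For this path the calculation gives an 11.2 kcal/mol barrier at ωB97M-V/def2-TZVP//B3LYP-D3(BJ)/ma-def2-SVP (with p functions on hydrogen) in a conductor-like polarizable continuum model of water, in electronic energy, above the separated molecules. What does the continuum do to the barrier, compared with the gas phase? Going from the gas phase to a conductor-like polarizable continuum model of water at B3LYP-D3(BJ)/ma-def2-SVP (with p functions on hydrogen), both on the geometries optimised in a conductor-like polarizable continuum model of water, in electronic energy, raises the barrier, counted from the separated molecules, by 9.2 kcal/mol. Where does the step end? The calculation closes it with a reaction energy of 3.8 kcal/mol at ωB97M-V/def2-TZVP//B3LYP-D3(BJ)/ma-def2-SVP (with p functions on hydrogen) in a conductor-like polarizable continuum model of water, in electronic energy, between the separate, relaxed molecules of the two sides.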